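Let us begin with what the forecaster could see, and what it could not. It had the two drawn structures, the list of bonds that change, and the method; it had no number of the calculation. On the board we write the open chain `C=C([N:7]=[CH2:2])/[C:8](C)=[CH:5]\C` and beside it the ring `C=C1[N+:7](=[CH2:2])[C@@H:5](C)[C-:8]1C`. Reading the drawings: N7 carries a methylene end, C2, through a double bond, and it is joined to a carbon that bears another methylene group. That same carbon is joined to C8, and C8 is double-bonded to C5. Each of C8 and C5 carries a methyl group. In the product C5-N7 forms, so a four-membered ring closes. As drawn, N7 now bears a formal positive charge and C8 a formal negative one, while C8-C5 drops to a single bond.

From this the forecaster reasoned that the product would lie high above the neutral open chain. It reasoned that a small ring with separated charges and no surrounding medium should be costly. The saddle point should therefore look like the product, with the ring almost made and the charges largely developed. The forecaster argued that the methyl group on C5 would get in the way of the approach and add to the barrier. It expected a barrier above that of ordinary pericyclic closures. The forecaster concluded that the new bond should then be short at the saddle point, close to its final single-bond value.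

Now we turn to the calculated geometry, and we ask how near N7 has come to C5. The optimised saddle point has C5-N7 measuring 1.80 Å at the transition state, set against C5-N7 measuring 1.49 Å at the product end of the path. On that distance, the blind forecast of 1.90 Å for C5-N7 at the transition state came out 0.10 Å too long, which counts as a hit.

How far along are the electrons? A word on definitions: bond orders are Wiberg bond orders in the IAO basis and charges are IAO charges, at B3LYP-D3(BJ)/def2-SVP. At the saddle point we find a C5-N7 bond order of 0.59 at the transition state, together with a C8-C5 bond order of 1.23 and a C2-N7 bond order of 1.73. The charges go with this: N7 carries -0.22 e on N7 at the reactant end of the path and then -0.08 e on N7 at the transition state. For its partner the values are -0.12 e on C5 at the reactant end of the path and 0.03 e on C5 at the transition state. In terms of progress, C5-N7 has made 64% of its change in bond order, and along the path the bonds change in one stage. The blind forecast that the transition state would be late holds: the saddle point is late.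

What remains is the energy, and here we fix our convention: unless something else is named, an energy here is an electronic energy at ωB97M-V/def2-TZVP on geometries from B3LYP-D3(BJ)/def2-SVP in the gas phase, and a barrier is counted from the minimum at the reactant end of the path. Between the two ends the calculation gives a reaction energy of 50.6 kcal/mol in electronic energy between the minima at the two ends of the path at ωB97M-V/def2-TZVP//B3LYP-D3(BJ)/def2-SVP in the gas phase. The climb to the saddle point comes out as a 61.5 kcal/mol barrier in electronic energy above the minimum at the reactant end of the path at ωB97M-V/def2-TZVP//B3LYP-D3(BJ)/def2-SVP in the gas phase. As for the height, the blind forecast of 40.0 kcal/mol for the barrier in electronic energy above the minimum at the reactant end of the path at ωB97M-V/def2-TZVP//B3LYP-D3(BJ)/def2-SVP in the gas phase came out 21.5 kcal/mol too low.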